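`C=CC[N+:1](=[CH2:2])[O-:3].CS[C:7]#[CH:6]`

The ring of five reacting atoms at the saddle point runs through N1, C2, C7, C6 and O3, and it belongs to this reaction: `C=CC[N+:1](=[CH2:2])[O-:3].CS[C:7]#[CH:6]>>C=CC[N:1]1[CH2:2][C:7](SC)=[CH:6][O:3]1`. As drawn, from left to right, this step is a 1,3-dipolar cycloaddition of a nitrone to an alkyne.

Which two molecules meet here? One is the nitrone `C=CC[N+:1](=[CH2:2])[O-:3]`, and the other is the alkyne `[CH:6]#[C:7]SC`. In the nitrone, N1 has a double bond to C2 and a single bond to O3. N1 carries the formal positive charge, and O3 carries the formal negative charge. In the alkyne, a triple bond joins C7 and C6.

What sits on the reacting atoms? C2 is a methylene end and carries two hydrogens. N1 bears an allyl group, attached through the methylene carbon of that group. The carbon-carbon double bond of the allyl group stands outside the ring of reacting atoms. O3 has N1 as its one bonded neighbour. On the alkyne, C7 bears a methylthio group, attached through sulfur, and C6 bears one hydrogen, so the triple bond is terminal.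

Which bonds change as drawn? Two bonds form, C2-C7 and O3-C6, and no bond breaks. C2-N1 drops to a single bond. C7-C6 drops to a double bond.

Which end of the nitrone meets which end of the alkyne? The methylene end C2 bonds to C7, the carbon with the methylthio group. The oxygen O3 bonds to C6, the carbon with the hydrogen.

What does the drawn product contain? The product `C=CC[N:1]1[CH2:2][C:7](SC)=[CH:6][O:3]1` holds a five-membered ring, in the sequence N1, C2, C7, C6, O3 and back to N1. C7 still bears the methylthio group, C6 still bears its hydrogen, and these two carbons share the one double bond of the ring. C2 is now a methylene group between N1 and C7. O3 now links N1 and C6. N1 still bears the allyl group, whose double bond is drawn as in the nitrone. The product as drawn carries no formal charges.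

Energies are electronic, at B3LYP-D3(BJ)/def2-SVP in the gas phase, counted from the complex of the two partners; how far a bond has come means the share made of its change in Wiberg bond order between the path's two ends. The step has a barrier of 12.0 kcal/mol and a reaction energy of -44.1 kcal/mol. The saddle point in numbers: C2-C7 2.25 Å (bond order 0.31) and O3-C6 2.06 Å (bond order 0.34).

There the two forming bonds have come 31% of their way on the mean; in its class, 223 steps computed alike, the median is 31% and eight of ten lie between 28% and 33%: this step lies inside that span. These steps split at their median reaction energy, -43.3 kcal/mol: the more downhill half has its saddle points at a median of 29%, the other half at 32%: in this class the bonds have come less far at the saddle points of the more downhill steps; this step is of the more downhill half. Its class beside two others computed alike, in the order of their median reaction energies; each gives that median and the median of how far the bonds have come at the saddle points: this step's own class, 223 steps: -43.3 kcal/mol, 31%; 162 steps of the kind a [3,3]-sigmatropic rearrangement of an allylic cyanate or thiocyanate to an isocyanate or isothiocyanate: -29.8 kcal/mol, 38%; 632 steps of the kind an electrocyclic ring opening of a cyclobutenone to a vinylketene: -1.5 kcal/mol, 59%. Within 3 points of the median of this step's class: there lie eight of ten or more of its steps, and so much a next step of the class has to allow for; less far the more downhill that next step is.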